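I start with the drawing: `C[C:8]1=[C:5](OC(F)(F)F)[CH2:3][C:6](=O)[O:7][CH2:9]1>>C[C:8]([C:5](OC(F)(F)F)=[CH2:3])=[CH2:9].O=[C:6]=[O:7]`. C8 carries a methyl group. C5 carries a trifluoromethoxy group. C8 and C5 share the ring double bond. C3 is a methylene between C5 and the carbonyl carbon C6. C9 is a methylene between C8 and the ring oxygen O7. That makes a ring of six atoms.

Now I commit to the bonds. C3-C6 breaks. C9-O7 breaks. C3-C5 rises to a double bond. C8-C9 rises to a double bond. C5-C8 drops to a single bond. O7-C6 rises to a double bond. The chain C3, C5, C8, C9 leaves as the diene. The methyl group stays on C8, and the trifluoromethoxy group stays on C5. C6 leaves with its two oxygens as carbon dioxide.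

As drawn, from left to right, this step is a retro-hetero-Diels-Alder loss of carbon dioxide from a 3,6-dihydro-2-pyranone to a diene.

What should this cost? The forecaster reasoned that both single bonds must stretch a long way before the new pi bonds pay anything back. The forecaster judged that the two substituents would ease the climb only slightly.

And the balance of the step? The forecaster reasoned that two single bonds would be traded for a strong carbon-oxygen pi bond in carbon dioxide and a conjugated carbon-carbon pi bond in the diene. It expected the opening of the ring to add to that gain and the products to lie downhill.

Time for numbers. I fix the ground first: barriers are counted from the reactant at its lowest located minimum; unless something else is named they are given in electronic energy, in the gas phase, at ωB97M-V/def2-TZVP//B3LYP-D3(BJ)/def2-SVP. The calculation arrives at a barrier of 44.1 kcal/mol in electronic energy above the reactant at its lowest located minimum at ωB97M-V/def2-TZVP//B3LYP-D3(BJ)/def2-SVP in the gas phase. The blind forecast of 42.0 kcal/mol for the barrier in electronic energy above the reactant at its lowest located minimum at ωB97M-V/def2-TZVP//B3LYP-D3(BJ)/def2-SVP in the gas phase lies 2.1 kcal/mol under the calculated value.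

I change the zero next. The minimum at the reactant end of the path is a starting point of its own. The same saddle point then stands at a barrier of 43.8 kcal/mol in electronic energy above the minimum at the reactant end of the path at ωB97M-V/def2-TZVP//B3LYP-D3(BJ)/def2-SVP in the gas phase.

Now I keep the geometries and change the level. On the geometries optimised at B3LYP-D3(BJ)/def2-SVP, the saddle point's and those of the minima on both sides, the barrier in electronic energy above the reactant at its lowest located minimum in the gas phase comes to 39.2 kcal/mol at B3LYP-D3(BJ)/def2-SVP, 38.0 kcal/mol at B3LYP-D3(BJ)/6-31G(d), 45.0 kcal/mol at M06-2X/6-311+G(d,p), 46.4 kcal/mol at ωB97X-D/def2-SVP and 44.1 kcal/mol at ωB97M-V/def2-TZVP. I take the shifts one at a time. First, going from B3LYP-D3(BJ)/def2-SVP to B3LYP-D3(BJ)/6-31G(d)//B3LYP-D3(BJ)/def2-SVP, in electronic energy in the gas phase, lowers the barrier, counted from the reactant at its lowest located minimum, by 1.2 kcal/mol. Second, going from B3LYP-D3(BJ)/def2-SVP to M06-2X/6-311+G(d,p)//B3LYP-D3(BJ)/def2-SVP, in electronic energy in the gas phase, raises the barrier, counted from the reactant at its lowest located minimum, by 5.9 kcal/mol. Third, going from B3LYP-D3(BJ)/def2-SVP to ωB97X-D/def2-SVP//B3LYP-D3(BJ)/def2-SVP, in electronic energy in the gas phase, raises the barrier, counted from the reactant at its lowest located minimum, by 7.3 kcal/mol.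

Last, I ask where the step leads. The path closes with a reaction energy of -0.5 kcal/mol in electronic energy between the minima at the two ends of the path at ωB97M-V/def2-TZVP//B3LYP-D3(BJ)/def2-SVP in the gas phase. Beside it stands a reaction energy of -0.6 kcal/mol in electronic energy between the minima at the two ends of the path at B3LYP-D3(BJ)/def2-SVP in the gas phase. The final figure is a reaction energy of 1.6 kcal/mol in electronic energy between the separate, relaxed molecules of the two sides at ωB97M-V/def2-TZVP//B3LYP-D3(BJ)/def2-SVP in the gas phase. The blind forecast of -8.0 kcal/mol for the reaction energy in electronic energy between the separate, relaxed molecules of the two sides at ωB97M-V/def2-TZVP//B3LYP-D3(BJ)/def2-SVP in the gas phase lies 9.6 kcal/mol under the calculated value.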